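The problem as set: for the rearrangement `C[N:5]1C[C@@H:3]([C:2](=O)O)[C:6]1=O>>C[N:5](C[CH:3]=[C:6]=O)[C:2](=O)O`, how high is the barrier, and how long are N5-C2, C3-C2 and N5-C6 at the transition state? The convention of the answer is this: unless something else is named, an energy here is an electronic energy at B3LYP-D3/TZVP in the gas phase, and a barrier is counted from the reactant as the data set optimised it on its own. The saddle point and the energies, at B3LYP-D3/TZVP, come from the RGD1 data set, which assigned the saddle point to this reaction with a trained classifier and reports no path followed from it at a DFT level; ours, on the data set's geometries, are the bond orders and charges, at B3LYP-D3(BJ)/def2-SVP.

The solution begins with the drawn structures. The reactant `C[N:5]1C[C@@H:3]([C:2](=O)O)[C:6]1=O` is a four-membered ring that contains the methylated nitrogen N5, a methylene carbon, the carbon C3 and the carbonyl carbon C6. C3 carries the carboxylic acid group through its carbon C2. In the product `C[N:5](C[CH:3]=[C:6]=O)[C:2](=O)O` the ring is open. N5 keeps its methyl group and the methylene carbon, and it now bears C2, so the acid group has become a carbamic acid. C3 and C6 remain bonded, and with the oxygen on C6 they make up a ketene unit.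

Setting the two pictures side by side gives the list of changes. N5-C2 forms. C3-C2 breaks. N5-C6 breaks. C3-C6 rises to a double bond. The four atoms C2, C3, C6 and N5 make up a ring of four reacting atoms at the saddle point, and the questions to settle are how stretched the two breaking bonds are there and what the arrangement costs.

From the structures alone a forecaster reasoned as follows. It thought of the step as a four-centre exchange of one single bond for another. The forecaster argued that nothing assists such an exchange and that creating a ketene would add to the cost. It reasoned that opening the small ring should help, and that the nitrogen lone pair would end up conjugated with the new carbonyl group. The forecaster pictured the nitrogen as partly bonded to two carbonyl carbons at once, so it expected a costly saddle point. On the bonds, it thought that C2 would be a reasonable electrophile for N5, so C3-C2 should be stretched a good deal. The amide bond N5-C6 was expected to be sturdier and to be stretched to a lesser extent.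

The geometry comes next. At the saddle point the calculation gives lengths of 1.65 Å for N5-C2 and 1.90 Å for C3-C2 and 1.67 Å for N5-C6 at the transition state. On the bond to the acid carbon: the forecast of 2.10 Å for C3-C2 is 0.20 Å longer than the calculated value. On the amide bond: the forecast of 1.80 Å for N5-C6 is 0.13 Å longer than the calculated value and counts as a hit.

Lengths of unlike bonds say only so much, and bond orders give a second view, for which the bond orders are of Wiberg's kind, in the IAO basis and the charges are IAO charges, at B3LYP-D3(BJ)/def2-SVP on the data set's geometries. For the two breaking bonds, the bond order of N5-C6 at the transition state, 0.66, is larger than that of C3-C2, 0.52. Set against each bond's own change between reactant and product, at the transition state, C3-C2 and N5-C6 are about equally far along. For the new bond the calculation gives a bond order of 0.64 for N5-C2 at the transition state. Across the set, on average the three forming and breaking bonds stand at 48% of their change in bond order, and this is a central transition state.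

The remaining question is the energy. For the climb the calculation gives a 74.8 kcal/mol barrier in electronic energy at B3LYP-D3/TZVP in the gas phase (above the reactant as the data set optimised it on its own). On the height: the blind forecast of 47.0 kcal/mol for the barrier in electronic energy at B3LYP-D3/TZVP in the gas phase (above the reactant as the data set optimised it on its own) lies 27.8 kcal/mol under the calculated value. Between the two sides the calculation gives a reaction energy of 5.7 kcal/mol in electronic energy at B3LYP-D3/TZVP in the gas phase (between the molecules of the two sides, each as the data set optimised it on its own). The way back from the open ketene has a reverse barrier of 69.0 kcal/mol in electronic energy at B3LYP-D3/TZVP in the gas phase (above the product as the data set optimised it on its own).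

In short: a barrier of 74.8 kcal/mol in electronic energy at B3LYP-D3/TZVP in the gas phase (above the reactant as the data set optimised it on its own); N5-C2 at 1.65 Å and C3-C2 at 1.90 Å and N5-C6 at 1.67 Å at the transition state.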